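`Fc1c(F)c(F)c([C:9]#[N+:10][CH-:1][C:4]2=[C:6]([CH3:2])CCC2)c(F)c1F`

The hydrogen that moves, H2, sits on C2, the carbon of a methyl group attached to C6 of a five-membered carbocycle. C6 is double-bonded to the neighbouring ring carbon C4, and C4 carries C1, the atom with the formal negative charge. C1 is bonded to N10, which bears the formal positive charge, and N10 is triple-bonded to C9. C9 carries a pentafluorophenyl ring and, on the left-hand side, no hydrogen. The reaction as drawn is `Fc1c(F)c(F)c([C:9]#[N+:10][CH-:1][C:4]2=[C:6]([CH3:2])CCC2)c(F)c1F>>Fc1c(F)c(F)c(/[CH:9]=[N:10]/[CH:1]=[C:4]2/CCC[C:6]2=[CH2:2])c(F)c1F`. The step drawn here, read from left to right, is a [1,6] shift of hydrogen from a methyl group, cis to the dipole on the far carbon of the vinyl group, to the nitrile carbon of a C-vinyl nitrile ylide, giving a 2-azatriene. C2 and C9 are the two ends of a chain of six atoms that runs through C6, C4, C1 and N10. Each side holds the same pentafluorophenyl ring and the same three ring methylene groups, so the changes lie in the chain.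

Comparing the two sides, H2-C9 forms and H2-C2 breaks. C2-C6 rises to a double bond, C4-C1 rises to a double bond, C6-C4 drops to a single bond, and C9-N10 drops from a triple to a double bond. In the drawn product, N10 and C1 carry no formal charge, and the ring of five carbons bears an exocyclic methylene group at C6. The open matters concern the path: where its highest point lies, how high it stands and how far the bonds have changed there.

Energies are given in electronic energy at B3LYP-D3(BJ)/def2-SVP in the gas phase and a barrier is counted from the minimum at the reactant end of the path, unless something else is named. Bond orders are Wiberg bond orders in the IAO basis. Taking H2 and its two carbon partners C2 and C9, the calculation finds that 51% into the stretch of the path in which the bonds change, the electronic energy at B3LYP-D3(BJ)/def2-SVP in the gas phase stands at 10.2 kcal/mol above the minimum at the reactant end of the path; H2-C9 is 1.61 Å long (bond order 0.20), H2-C2 is 1.17 Å long (0.73). Where does the transition state lie? The transition state lies at 61% of the stretch of the path in which the bonds change. How high does the energy stand at that point? The climb comes out as a barrier of 12.0 kcal/mol at B3LYP-D3(BJ)/def2-SVP in the gas phase, in electronic energy, above the minimum at the reactant end of the path. Beside it stands a barrier of 15.1 kcal/mol at ωB97M-V/def2-TZVP//B3LYP-D3(BJ)/def2-SVP in the gas phase, in electronic energy, above the minimum at the reactant end of the path. How far have the forming and breaking bonds moved in bond order at the transition state? The two forming and breaking bonds have made 45% of their change in bond order at the transition state, on average: by that measure (under 40% early, over 60% late) it is central; where it lies on the way, in per cent of the stretch, is another measure. Along the path the bonds change in one stage.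

The bonds to read on the descent are again H2-C9 and H2-C2. 99% into the stretch of the path in which the bonds change, the electronic energy at B3LYP-D3(BJ)/def2-SVP in the gas phase stands at 2.4 kcal/mol below the minimum at the reactant end of the path; H2-C9 is 1.10 Å long (bond order 0.86), H2-C2 is 2.00 Å long (0.04). The path goes on beyond the point at 99% of that stretch: the energy there is still 14.0 kcal/mol above the minimum at the product end of the path. The calculation assigns the step a reaction energy of -16.4 kcal/mol at B3LYP-D3(BJ)/def2-SVP in the gas phase, in electronic energy, between the minima at the two ends of the path.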